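The bonds that have to be made and broken stand in the drawing `C[C:7](=[O:2])[O:4][CH2:3][CH2:1]C1CCC1>>C[C:7]([OH:2])=[O:4].C1CC([CH:1]=[CH2:3])C1`: H1-O2 forms, while H1-C1 and C3-O4 break. Beside these, C1-C3 rises to a double bond, O4-C7 rises to a double bond and C7-O2 drops to a single bond. So O2 of the ester group takes up H1 from C1, and O4 parts from C3. On the left of the arrow stands one ester; on the right stand two molecules. The four-membered ring on C1 appears unchanged on both sides. At the transition state the reacting atoms form a ring of six atoms.

As drawn, from left to right, this step is an ester pyrolysis (syn elimination of an acid from a carboxylic or carbonic ester).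

What has to be known before anyone quotes a barrier for this step? Which kind of energy is meant? From which starting structure is it counted? With which method, and on which geometries? A figure given without these answers cannot be checked against anything. Energies are given in electronic energy at ωB97M-V/def2-TZVP//B3LYP-D3(BJ)/def2-SVP in the gas phase, unless something else is named, and a barrier is counted from the reactant at its lowest located minimum. The calculation assigns this saddle point a barrier of 52.9 kcal/mol in electronic energy above the reactant at its lowest located minimum at ωB97M-V/def2-TZVP//B3LYP-D3(BJ)/def2-SVP in the gas phase.

What happens to that figure when the structures stay and the method alone is exchanged? Keeping the structures of the saddle point and of the minima on both sides as B3LYP-D3(BJ)/def2-SVP gave them, the barrier in electronic energy above the reactant at its lowest located minimum in the gas phase is 49.2 kcal/mol at B3LYP-D3(BJ)/def2-SVP, 59.2 kcal/mol at M06-2X/6-31G(d), 55.5 kcal/mol at M06-2X/def2-TZVP, 52.7 kcal/mol at ωB97X-D/6-311+G(d,p) and 52.9 kcal/mol at ωB97M-V/def2-TZVP.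

Each of these figures can also be set against the level that supplied the geometries. How large is each shift? In electronic energy in the gas phase, the change from B3LYP-D3(BJ)/def2-SVP to M06-2X/6-31G(d)//B3LYP-D3(BJ)/def2-SVP raises the barrier, counted from the reactant at its lowest located minimum, by 10.0 kcal/mol. Next, in electronic energy in the gas phase, the change from B3LYP-D3(BJ)/def2-SVP to M06-2X/def2-TZVP//B3LYP-D3(BJ)/def2-SVP raises the barrier, counted from the reactant at its lowest located minimum, by 6.3 kcal/mol. Last of the three, in electronic energy in the gas phase, the change from B3LYP-D3(BJ)/def2-SVP to ωB97X-D/6-311+G(d,p)//B3LYP-D3(BJ)/def2-SVP raises the barrier, counted from the reactant at its lowest located minimum, by 3.5 kcal/mol.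

One thing remains to be asked: where does the path end? Its end holds `CC(=O)O` and `C=CC1CCC1`. The step has a reaction energy of 11.3 kcal/mol in electronic energy between the minima at the two ends of the path at B3LYP-D3(BJ)/def2-SVP in the gas phase. The step has a reaction energy of 11.0 kcal/mol in electronic energy between the minima at the two ends of the path at ωB97M-V/def2-TZVP//B3LYP-D3(BJ)/def2-SVP in the gas phase.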